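What could the forecaster see, and what not? It had the two drawn molecules, the product, the bonds that change, and the question asked of it. It had no energy, no length and no bond order from any calculation. The reaction as drawn is `[CH:3]#[N+:1][O-:8].CC(C)OC(=O)[CH:9]=[CH2:7]>>CC(C)OC(=O)[C@H:9]1[O:8][N:1]=[CH:3][CH2:7]1`. To fix the names, partner A is `[CH:3]#[N+:1][O-:8]`, which bears N1, C3 and O8, and partner B is `[CH2:7]=[CH:9]C(=O)OC(C)C`, which bears C7 and C9. C3-C7 forms and O8-C9 forms, and with N1 between C3 and O8 the product holds a ring of five atoms. The ester group stands on C9, and C7 is the unsubstituted methylene end of the alkene.

From the structures alone, the forecaster reasoned that the ester group would draw electron density out of C7. It expected the carbon end of the three-atom unit to reach for that terminus more readily than the oxygen end would reach for its carbon. The forecaster argued that oxygen should be the harder end, so its contact was expected to stay the longer of the two at the saddle point. On the energy, the forecaster judged the unsubstituted three-atom partner to be reactive, and it thought that conjugation with the carbonyl group would activate the alkene. It reasoned further that counting from the complex would place the climb above the one counted from separated molecules. With both contacts expected to be long and the pi systems expected to be largely intact, the forecaster concluded that the saddle point would lie early on the path.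

What has to be known before any of this can be weighed? To begin with, whether the stationary point is a saddle point for this ring closure at all. The optimised structure, in which the reacting atoms form a ring of five and the ester carbonyl group is s-cis to the C7-C9 double bond, has a single imaginary frequency of 413i cm-1. Which motion does that mode carry? Within it, C3-C7 makes up 80% of the stretching of the two forming bonds in the imaginary mode, while O8-C9 makes up 20% of the stretching of the two forming bonds in the imaginary mode.

Next come the distances themselves. How close has the carbon end come? The geometry shows C3-C7 measuring 2.15 Å at the transition state. For that carbon-carbon contact, the forecast of 2.15 Å for C3-C7 came out exactly right, which counts as a hit. And the oxygen end? The same structure has O8-C9 measuring 2.45 Å. The forecast of 2.35 Å for O8-C9 came out 0.10 Å too short, which counts as a hit. For scale, the finished ring has C3-C7 measuring 1.50 Å at the product end of the path and O8-C9 measuring 1.46 Å.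

A distance alone does not say how much bonding is present, so a definition is needed: by bond order is meant the Wiberg bond order in the IAO basis, by charge the IAO charge, at B3LYP-D3(BJ)/def2-SVP. With it, the bond order of C3-C7 at the transition state, 0.33, is larger than that of O8-C9, 0.18. What of the bonds already present in the two molecules? The analysis finds a C3-N1 bond order of 2.15 at the transition state, a C7-C9 bond order of 1.62 and an N1-O8 bond order of 1.45. As for the course of the path, along the path the bonds change in one stage, and along the path C3-C7 changes before O8-C9. How far along is the change as a whole? Counted in bond order, on average the two forming bonds stand at 26% of their change in bond order at the transition state. Regarding the place of the saddle point on the path, the blind forecast that the transition state would be early holds: the transition state is early.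

Before any height is quoted, the convention must be fixed: barriers are counted from the complex of the two partners; unless something else is named they are given in electronic energy, in the gas phase, at ωB97M-V/def2-TZVP//B3LYP-D3(BJ)/def2-SVP. What does reaching the saddle-point shape cost each molecule? Here the electronic distortion energy of partner B at B3LYP-D3(BJ)/def2-SVP in the gas phase, 3.6 kcal/mol, is smaller than that of partner A, 15.6 kcal/mol. Against these costs stands an electronic interaction energy of -12.9 kcal/mol between the two distorted partners at the transition state at B3LYP-D3(BJ)/def2-SVP in the gas phase. Where does the path end? The ring closure comes with a reaction energy in electronic energy between the minima at the two ends of the path at ωB97M-V/def2-TZVP//B3LYP-D3(BJ)/def2-SVP in the gas phase that comes to -42.9 kcal/mol. How high is the saddle point? The calculation also holds a 6.4 kcal/mol barrier in electronic energy above the separated molecules at B3LYP-D3(BJ)/def2-SVP in the gas phase. The height that the question asked about is a 15.1 kcal/mol barrier in electronic energy above the complex of the two partners at ωB97M-V/def2-TZVP//B3LYP-D3(BJ)/def2-SVP in the gas phase. Against that figure, the blind forecast of 13.0 kcal/mol for the barrier in electronic energy above the complex of the two partners at ωB97M-V/def2-TZVP//B3LYP-D3(BJ)/def2-SVP in the gas phase came out 2.1 kcal/mol too low.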